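Question: for `C[Si](C)(C)[CH:4]=[N+:9]=[N-:8].C[C:5]#[CH:6]>>C[Si](C)(C)[C@@H:4]1[N:9]=[N:8][C:5](C)=[CH:6]1`, what barrier and what reaction energy does each level of theory give when all of them work from one set of optimised structures?

Two bonds have to be made, C4-C6 and N8-C5. In the same step C4-N9 drops to a single bond and C6-C5 drops to a double bond. C4 carries the trimethylsilyl group and one hydrogen, C5 carries the methyl group, and C6 carries one hydrogen. The ring of the drawn product has five members: C4, N9, N8, C5 and C6.

As drawn, from left to right, this step is a 1,3-dipolar cycloaddition of a diazo compound to an alkyne.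

The saddle point, where the reacting atoms form a ring of five atoms, and the minima on both sides were optimised at B3LYP-D3(BJ)/def2-SVP. Every other level is a single point on those geometries. Two questions are open. How high is the barrier at the geometry's own level, and what does each single point give beside it?

The setting, unless another is named: electronic energy, B3LYP-D3(BJ)/def2-SVP, the gas phase, with a barrier measured from the separated molecules.

The climb to the saddle point comes out as a 14.6 kcal/mol barrier above the separated molecules, in electronic energy at B3LYP-D3(BJ)/def2-SVP in the gas phase. The step as a whole carries a reaction energy that comes to -55.2 kcal/mol between the separate, relaxed molecules of the two sides, in electronic energy at B3LYP-D3(BJ)/def2-SVP in the gas phase.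

The next single point changes the basis set alone and gives a 17.3 kcal/mol barrier above the separated molecules, in electronic energy at B3LYP-D3(BJ)/def2-TZVP//B3LYP-D3(BJ)/def2-SVP in the gas phase. Beside that barrier stands a reaction energy that comes to -49.4 kcal/mol between the separate, relaxed molecules of the two sides, in electronic energy at B3LYP-D3(BJ)/def2-TZVP//B3LYP-D3(BJ)/def2-SVP in the gas phase. With B3LYP-D3(BJ)/def2-SVP as the reference, B3LYP-D3(BJ)/def2-TZVP//B3LYP-D3(BJ)/def2-SVP gives a barrier, counted from the separated molecules, that is 2.7 kcal/mol higher, in electronic energy in the gas phase.

A different functional with that same basis set gives a 16.0 kcal/mol barrier above the separated molecules, in electronic energy at PBE0-D3(BJ)/def2-TZVP//B3LYP-D3(BJ)/def2-SVP in the gas phase. With it comes a reaction energy that comes to -60.3 kcal/mol between the separate, relaxed molecules of the two sides, in electronic energy at PBE0-D3(BJ)/def2-TZVP//B3LYP-D3(BJ)/def2-SVP in the gas phase. With B3LYP-D3(BJ)/def2-SVP as the reference, PBE0-D3(BJ)/def2-TZVP//B3LYP-D3(BJ)/def2-SVP gives a barrier, counted from the separated molecules, that is 1.4 kcal/mol higher, in electronic energy in the gas phase.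

Now functional and basis set both change, and the calculation arrives at a 16.7 kcal/mol barrier above the separated molecules, in electronic energy at M06-2X/6-31G(d)//B3LYP-D3(BJ)/def2-SVP in the gas phase. Paired with it is a reaction energy that comes to -59.9 kcal/mol between the separate, relaxed molecules of the two sides, in electronic energy at M06-2X/6-31G(d)//B3LYP-D3(BJ)/def2-SVP in the gas phase. With B3LYP-D3(BJ)/def2-SVP as the reference, M06-2X/6-31G(d)//B3LYP-D3(BJ)/def2-SVP gives a barrier, counted from the separated molecules, that is 2.1 kcal/mol higher, in electronic energy in the gas phase.

Two single points remain, one functional with two basis sets. The one that keeps the basis set of the optimisation yields an 18.1 kcal/mol barrier above the separated molecules, in electronic energy at ωB97X-D/def2-SVP//B3LYP-D3(BJ)/def2-SVP in the gas phase. Its partner for the whole step is a reaction energy that comes to -60.7 kcal/mol between the separate, relaxed molecules of the two sides, in electronic energy at ωB97X-D/def2-SVP//B3LYP-D3(BJ)/def2-SVP in the gas phase. With B3LYP-D3(BJ)/def2-SVP as the reference, ωB97X-D/def2-SVP//B3LYP-D3(BJ)/def2-SVP gives a barrier, counted from the separated molecules, that is 3.5 kcal/mol higher, in electronic energy in the gas phase.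

The remaining basis set brings a 19.0 kcal/mol barrier above the separated molecules, in electronic energy at ωB97X-D/6-311+G(d,p)//B3LYP-D3(BJ)/def2-SVP in the gas phase. The two ends of the step then stand apart by a reaction energy that comes to -57.3 kcal/mol between the separate, relaxed molecules of the two sides, in electronic energy at ωB97X-D/6-311+G(d,p)//B3LYP-D3(BJ)/def2-SVP in the gas phase. With B3LYP-D3(BJ)/def2-SVP as the reference, ωB97X-D/6-311+G(d,p)//B3LYP-D3(BJ)/def2-SVP gives a barrier, counted from the separated molecules, that is 4.4 kcal/mol higher, in electronic energy in the gas phase.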